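What happens to the atoms in this step, and how far does its barrier depend on the kind of calculation behind it?

Start with the drawing and with the groups on and next to the reacting atoms: `C=[N:1][C:8](=C)C.C/[N:9]=[CH:5]/N>>C=[N:1][C@@H:5](N)[N:9](C)[C:8](=C)C`. A class means here the same pattern of bonds that form, break or change their order, between the same elements; its members are steps of two public data sets, computed anew.

On the left stands an azadiene. Its nitrogen, N1, carries a methylene group through a double bond and has a single bond to C8. C8 in turn carries a second methylene group through a double bond and a methyl group, and it bears no hydrogen. The partner is an amidine. Its carbon, C5, bears one hydrogen and an amino group and has a double bond to N9, and N9 carries a methyl group. The reacting atoms are N1 and C8 of the azadiene, and C5 and N9 of the amidine.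

Now read across the arrow. The single bond C8-N1 breaks. C5-N1 forms, a new bond from the nitrogen of the azadiene to the carbon of the amidine. N9-C8 forms, a new bond from the nitrogen of the amidine to the carbon of the azadiene. C5-N9 drops to a single bond. At the saddle point N1, C5, N9 and C8 make up a ring of four atoms.

The product is an open chain with C5 and N9 standing between N1 and C8. C5 now bears its hydrogen, its amino group, N1 and N9, four different groups that make it a stereocentre. N9 bears its methyl group, C5 and C8. N1 bears its methylene group and C5, and C8 bears its methylene group, its methyl group and N9.

Geometries from B3LYP-D3(BJ)/def2-SVP; on them electronic energies in the gas phase, barriers from the separated molecules. From B3LYP/def2-SVP to B3LYP-D3(BJ)/def2-SVP this step's barrier goes from 63.7 kcal/mol to 56.3 kcal/mol: by -7.4 kcal/mol. That move has a median of -6.7 kcal/mol in its class (106 steps computed alike) and runs from -8.1 kcal/mol to -5.1 kcal/mol in eight of ten: this step lies inside that span. The barrier at B3LYP/def2-SVP with the class's median added came within 1.6 kcal/mol of the barrier at B3LYP-D3(BJ)/def2-SVP in eight of ten or more of these steps: allow for as much on a next step of the class. On this step itself 63.7 kcal/mol with the median added gives 57.0 kcal/mol, 0.7 kcal/mol from the 56.3 kcal/mol at B3LYP-D3(BJ)/def2-SVP: within that allowance; taken as it is, the barrier at B3LYP/def2-SVP misses that at B3LYP-D3(BJ)/def2-SVP by 7.4 kcal/mol; this step is one of the 106 steps counted.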